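`CCO[C:9]1=[N:8][C@H:4](C)[CH2:7]1`

What does the group on C9 do to the barrier of the ring opening `CCO[C:9]1=[N:8][C@H:4](C)[CH2:7]1>>CCO[C:9](/[N:8]=[CH:4]/C)=[CH2:7]` when the ethoxy group there is exchanged for a cyanomethyl group, as in `C[C@@H:4]1[CH2:7][C:9](CC#N)=[N:8]1>>C/[CH:4]=[N:8]/[C:9](CC#N)=[CH2:7]`?

Each reactant is a four-membered ring with a methyl group on one ring carbon. In `CCO[C:9]1=[N:8][C@H:4](C)[CH2:7]1` the atom C9 carries the ethoxy group, bonded through oxygen. In `C[C@@H:4]1[CH2:7][C:9](CC#N)=[N:8]1` the same atom carries the cyanomethyl group, bonded through a methylene carbon. The methyl group stands on C4, and C7 is a ring methylene. In the same step C7-C4 breaks, C7-C9 rises to a double bond, N8-C4 rises to a double bond, and C9-N8 drops to a single bond. The varied group therefore sits on an atom that changes its bonds, and that atom is next to C7, one end of the breaking bond.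

The forecaster reasoned that a cyanomethyl group attached through a saturated carbon would act mainly as a weak inductive withdrawer and would leave the barrier close to that of an unsubstituted ring. It reasoned that the ethoxy group would donate its oxygen lone pair into the C9-N8 double bond and would stabilize the reactant. It reasoned that this donation would be less effective at the transition state, and it expected the barrier to go up as a result. The forecaster concluded that the cyanomethyl member would have the lower barrier, and it guessed the size of the gap as well.

Energies are given in electronic energy at ωB97M-V/def2-TZVP//B3LYP-D3(BJ)/def2-SVP in the gas phase, unless something else is named, and a barrier is counted from the reactant at its lowest located minimum. The blind forecast that the cyanomethyl member would have the lower barrier holds: the barrier in electronic energy above the reactant at its lowest located minimum at ωB97M-V/def2-TZVP//B3LYP-D3(BJ)/def2-SVP in the gas phase for the ethoxy member, 37.3 kcal/mol, is higher than that for the cyanomethyl member, 34.9 kcal/mol. As for the size of the difference, the blind forecast of 2.0 kcal/mol for the gap by which the cyanomethyl member would lie below the other, both barriers taken in electronic energy above the reactant at its lowest located minimum at ωB97M-V/def2-TZVP//B3LYP-D3(BJ)/def2-SVP in the gas phase, came out 0.4 kcal/mol too small, which counts as a hit. Put as a plain difference from the calculation, the barrier in electronic energy above the reactant at its lowest located minimum at ωB97M-V/def2-TZVP//B3LYP-D3(BJ)/def2-SVP in the gas phase of the ethoxy member lies 2.4 kcal/mol above that of the cyanomethyl member.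

Now the transition states. The bond to ask about is C7-C4, the one bond that breaks. In the optimised structures, C7-C4 at the transition state of the cyanomethyl member, 2.11 Å, is shorter than that bond at the transition state of the ethoxy member, 2.17 Å. For the progress of the bonds, note that the bond orders are of Wiberg's kind, in the IAO basis, at B3LYP-D3(BJ)/def2-SVP. The transition state is central in both members.

The step ends at the open-chain products `C=C(/N=C/C)OCC` and `C=C(CC#N)/N=C/C`. Here the reaction energy in electronic energy between the separate, relaxed molecules of the two sides at ωB97M-V/def2-TZVP//B3LYP-D3(BJ)/def2-SVP in the gas phase for the ethoxy member, 3.5 kcal/mol, is higher than that for the cyanomethyl member, -3.7 kcal/mol.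

Finally, the barrier in electronic energy above the reactant at its lowest located minimum at B3LYP-D3(BJ)/def2-SVP in the gas phase for the ethoxy member, 33.7 kcal/mol, is higher than that for the cyanomethyl member, 32.1 kcal/mol.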